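Let's look at this step together: `[C@@](OC)([NH+:6]1CCCC1)([O-:7])c1c(c(nc2c(-c3ccccc3)ccc(OC)c12)Cc1ccc(cc1)Cl)O.[c:3]1([nH:5]cccc1)=[O:10]>>c1(Cc2nc3c(c(OC)ccc3-c3ccccc3)c(c2O)[C@](OC)([N:6]2CCCC2)[OH:7])ccc(Cl)cc1.[n:5]1cccc[c:3]1[OH:10]`.

The forecaster pictured the pyridone as a shuttle with two arms, working on a charged adduct. The step is a proton relay via 2-pyridone that turns a zwitterionic tetrahedral adduct into the neutral one.

What would strike you next? The forecaster reasoned that charges on atoms bonded to the same carbon would cost a great deal of energy in the gas phase. Losing them should release a great deal of energy, and that gain should outweigh the cost of turning the pyridone into its hydroxypyridine form. The forecaster judged the alkoxide oxygen O7 to be strongly basic, and it expected H5 to move early and easily. The forecaster thought the pyrrolidinium proton acidic and close to O10. O10 should gain electron density with the loss of the proton on N5.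

How high, then? The forecaster concluded that the barrier would come from a slight reorganisation of the contacts in the ring and from no real bond-breaking cost.

And the shape of the transition state? H5 should sit largely on O7 there. H6 should be shared between N6 and O10, so the forming bond to O10 should be the longer of the two forming bonds.

Now for the calculation. Energies and coordinates were obtained with OrbMol v2 (a neural network potential). Note the convention as well: the scale is gas-phase electronic energy, from the minimum on the reactant side; at the reactant end the molecules form a single complex.

How high is the step? The calculation arrives at a barrier of 5.0 kcal/mol. The blind forecast of 3.0 kcal/mol for the barrier turned out 2.0 kcal/mol too low. One conformer and arrangement of the partners was followed, and a lower one may exist.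

And the energy balance? This step has a reaction energy that comes to -0.7 kcal/mol from the first minimum to the last, the products staying together as one complex.

Now ask where each proton stands. On the reactant side you see an N6-H6 distance of 1.03 Å at the start of the path and an N5-H5 distance of 1.05 Å at the reactant end of the path. On the product side you see an O7-H5 distance of 0.99 Å at the end of the path and an H6-O10 distance of 1.01 Å at the path's end.

What lies between these two pictures? Bond orders are Wiberg's, from GFN2-xTB. The saddle point shows N6-H6 measuring 1.07 Å in the transition state and an N5-H5 distance of 1.35 Å at the saddle. Read as bond orders, the same two bonds give N6-H6 with a bond order of 0.74 and N5-H5 with a bond order of 0.36. In the pyridone ring you find O10-C3 with a bond order of 1.41. The two bonds to oxygen carry O7-H5 with a bond order of 0.50 and H6-O10 with a bond order of 0.13.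

What about the distances on the oxygen side? At O7 the saddle point has O7-H5 of length 1.15 Å at the transition state. The guess of 1.15 Å for O7-H5 was right to the printed digit.

And O10? Here the saddle point has H6-O10 measuring 1.61 Å in the transition structure. The forecast of 1.35 Å for H6-O10 lay 0.26 Å too short. The potential approximates ωB97M-V with def2-TZVPD. A fit to DFT on like steps lowered the energy of the saddle point by three tenths of a kcal/mol. Zero-point energy is left out of the electronic energies, while a hydrogen moves in this step.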